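`CN(C)C(=O)[C@H:5]1[CH2:2][C:7](=O)[N:9]1C`

The bonds C2-C7, C5-N9, C2-C5 and N9-C7 are the ones at issue in the reaction `CN(C)C(=O)[C@H:5]1[CH2:2][C:7](=O)[N:9]1C>>CN(C)C(=O)[CH:5]=[CH2:2].C[N:9]=[C:7]=O`. As drawn, from left to right, this step is a [2+2] cycloreversion of a beta-lactam to an alkene and an isocyanate. C2-C7 and C5-N9 break, and C2-C5 and N9-C7 each rise to a double bond. No pair of atoms that stood apart in the reactant is bonded on the product side: both double bonds lie between atoms already joined in the ring. That ring has four members, running from C5 to C2, on to C7, on to N9 and back to C5. C2 is a methylene carbon. C7 is the ring carbonyl carbon, double-bonded to its oxygen. N9 is the ring nitrogen and bears a methyl group. C5 bears one hydrogen and a dimethylamide group, attached through the amide carbonyl carbon, and it is a stereocentre as drawn. On the product side, the alkene consists of a methylene end, C2, and C5, which carries the hydrogen and the dimethylamide group and is a stereocentre no more. The second product is methyl isocyanate, in which C7 stands between N9 and oxygen, with a double bond to each.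

Each reaction energy is taken between the separate, relaxed molecules of the two sides; the comparison is of electronic energies in the gas phase; the geometries come from B3LYP-D3(BJ)/def2-SVP and stay the same at both levels. This step's reaction energy is 19.1 kcal/mol at B3LYP-D3(BJ)/def2-SVP and 12.6 kcal/mol at B3LYP-D3(BJ)/def2-TZVP; that is a shift of -6.5 kcal/mol. Among the 46 steps counted for this class, the median shift is -6.6 kcal/mol and eight of ten fall between -7.4 kcal/mol and -6.4 kcal/mol; this step is among those counted and lies inside that span. As to a further step of the class, take 6.6 kcal/mol off the value at B3LYP-D3(BJ)/def2-SVP, and the result estimates its reaction energy at B3LYP-D3(BJ)/def2-TZVP, usually to within 0.8 kcal/mol (how far the span above reaches from its median); it is the shift's spread that the margin measures: how near either level comes to the true value is another matter. On this step: 19.1 kcal/mol less 6.6 kcal/mol gives 12.5 kcal/mol; the calculation at B3LYP-D3(BJ)/def2-TZVP has 12.6 kcal/mol; the difference, 0.1 kcal/mol, is inside the margin.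

How often such an estimate holds was counted on some computed cases of the class; for further cases it may hold less often.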